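`CCO[C@@H:1]1[CH:7]=[N:8][CH2:6]1>>CCO/[CH:1]=[CH:7]/[N:8]=[CH2:6]`

`CC(C)[C@H:1]1[CH:7]=[N:8][CH2:6]1>>CC(C)/[CH:1]=[CH:7]/[N:8]=[CH2:6]`

The two reactions drawn here belong to one class: read from left to right, each is a four-electron ring opening of a 1-azetine.

The two structures differ in one group: the ethoxy member carries an ethoxy group, attached through its oxygen, where the isopropyl member carries an isopropyl group, attached through its central carbon. Each reactant is a four-membered ring of three carbons and one nitrogen, with one carbon-nitrogen double bond in the ring. Around that ring, C1 is joined to C7 and to the methylene carbon C6, and C7 is double-bonded to N8, which closes the ring through C6. In both reactions C1-C6 breaks, and no new bond forms. C1-C7 rises to a double bond, C7-N8 drops to a single bond, and N8-C6 rises to a double bond. The varied group stands directly on C1, an atom of the breaking bond. Each product is an open-chain azadiene with a methylene end at C6, and it keeps the varied group on C1.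

Both levels are asked on one set of geometries, optimised at B3LYP-D3(BJ)/def2-SVP; every barrier below is an electronic energy in the gas phase; both members' barriers are counted from the reactant at its lowest located minimum; gaps of 1.0 kcal/mol or less are left uncalled.

The barriers at B3LYP/def2-SVP are 25.1 kcal/mol for the ethoxy member and 32.8 kcal/mol for the isopropyl member: the ethoxy member has the lower one, by 7.7 kcal/mol.

At B3LYP-D3(BJ)/def2-SVP the calculation gives 25.0 kcal/mol for the ethoxy member and 33.2 kcal/mol for the isopropyl member; the gap is 8.2 kcal/mol, and the lower barrier is the ethoxy member's.

The ethoxy member's barrier moves by -0.1 kcal/mol from B3LYP/def2-SVP to B3LYP-D3(BJ)/def2-SVP, the isopropyl member's by +0.4 kcal/mol: the gap (the isopropyl member's barrier less the ethoxy member's) goes from +7.7 kcal/mol to +8.2 kcal/mol and so moves by 0.5 kcal/mol.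

For the 399 pairs counted in this class, which 336 reactions make up, 0.3 kcal/mol is the median size of a barrier's move and 0.2 kcal/mol that of a gap's; eight of ten gaps move by 0.8 kcal/mol or less; 266 of the pairs have a gap that is called at B3LYP/def2-SVP: at B3LYP-D3(BJ)/def2-SVP the order is kept in 254 of these, turned round in none and too close to call in 12; this pair is one of those counted.

If a further pair of this class is in question, carry the gap over from B3LYP/def2-SVP to B3LYP-D3(BJ)/def2-SVP unchanged and allow 0.8 kcal/mol, which covers eight cases of ten; against a gap's 0.2 kcal/mol, a barrier's own median move is 0.3 kcal/mol: more, but not twice as much; the 0.8 kcal/mol comes from the spread of the gaps' moves and holds nothing of the error of either level.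

This pair's gap moves by 0.5 kcal/mol, within the 0.8 kcal/mol that eight of ten keep; and the order stands: the lower barrier is the ethoxy member's at B3LYP/def2-SVP and at B3LYP-D3(BJ)/def2-SVP.

How often such an estimate holds was counted on some computed cases of the class; for further cases it may hold less often.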